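In `CC[N+:5](=[CH2:2])[O-:9]` the ethyl group sits on N5, which bears a formal positive charge, C2 is a bare methylene end double-bonded to N5, and O9 bears a formal negative charge. In `FC(F)C[C:3]#[CH:4]` the triple bond joins C4, which carries a hydrogen, to C3, which carries a methylene joined to a difluoromethyl group. The two meet as drawn: `CC[N+:5](=[CH2:2])[O-:9].FC(F)C[C:3]#[CH:4]>>CC[N:5]1[CH2:2][CH:4]=[C:3](CC(F)F)[O:9]1`. The step drawn here, read from left to right, is a 1,3-dipolar cycloaddition of a nitrone to an alkyne. C2-C4 and O9-C3 are the two bonds that form, and the product holds a ring of five atoms: N5, C2, C4, C3 and O9. C2-N5 drops to a single bond, and C4-C3 is drawn triple on the left and double on the right.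

The forecaster reasoned that the linear triple bond would have to bend on the way to the transition state. The forecaster assumed no strong activating group on the alkyne itself and a simple nitrone. The forecaster judged the step demanding on these two counts. The difluoromethyl group should pull electron density inductively, but the forecaster judged that effect weakened by the intervening methylene. It expected that pull to take a little off the barrier. For the reaction energy, the forecaster reasoned that two pi bonds would be traded for two new sigma bonds. The charge separation of the nitrone should also be quenched, and the forecaster concluded that the step would release energy.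

The level is ωB97M-V/def2-TZVP//B3LYP-D3(BJ)/def2-SVP in the gas phase, the energies are given in electronic energy and a barrier is counted from the separated molecules, unless something else is named. In the calculation, the saddle point stands at an 11.1 kcal/mol barrier at ωB97M-V/def2-TZVP//B3LYP-D3(BJ)/def2-SVP in the gas phase, in electronic energy, above the separated molecules. Concerning this height, the blind forecast of 24.0 kcal/mol for the barrier in electronic energy above the separated molecules at ωB97M-V/def2-TZVP//B3LYP-D3(BJ)/def2-SVP in the gas phase was 12.9 kcal/mol too high.

Vibrational terms enter next. Zero-point energy brings the step to a 12.3 kcal/mol barrier at ωB97M-V/def2-TZVP//B3LYP-D3(BJ)/def2-SVP in the gas phase, in electronic energy with zero-point energy, above the separated molecules. Enthalpy gives an 11.8 kcal/mol barrier at ωB97M-V/def2-TZVP//B3LYP-D3(BJ)/def2-SVP in the gas phase, in enthalpy, above the separated molecules. Free energy is the next kind, and it gives a 24.6 kcal/mol barrier at ωB97M-V/def2-TZVP//B3LYP-D3(BJ)/def2-SVP in the gas phase, in free energy (harmonic, 1 atm), above the separated molecules. The treatment of low modes after Grimme places the entropy of each vibration between that of a harmonic oscillator and that of a free rotor, closer to the rotor the softer the vibration, while zero-point energy and enthalpy stay harmonic. That treatment gives a 25.5 kcal/mol barrier at ωB97M-V/def2-TZVP//B3LYP-D3(BJ)/def2-SVP in the gas phase, in free energy (low modes after Grimme, 1 atm), above the separated molecules. Harmonic free energy on the molar standard state comes to a 22.7 kcal/mol barrier at ωB97M-V/def2-TZVP//B3LYP-D3(BJ)/def2-SVP in the gas phase, in free energy (harmonic, 1 M), above the separated molecules. The low-mode treatment on the same standard state comes to a 23.6 kcal/mol barrier at ωB97M-V/def2-TZVP//B3LYP-D3(BJ)/def2-SVP in the gas phase, in free energy (low modes after Grimme, 1 M), above the separated molecules.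

Where the step leads is the remaining question. The path ends on a -46.2 kcal/mol reaction energy at ωB97M-V/def2-TZVP//B3LYP-D3(BJ)/def2-SVP in the gas phase, in electronic energy, between the minima at the two ends of the path. The step also shows a -43.6 kcal/mol reaction energy at B3LYP-D3(BJ)/def2-SVP in the gas phase, in electronic energy, between the minima at the two ends of the path. Its two sides stand at a -53.3 kcal/mol reaction energy at ωB97M-V/def2-TZVP//B3LYP-D3(BJ)/def2-SVP in the gas phase, in electronic energy, between the separate, relaxed molecules of the two sides. The blind forecast of -42.0 kcal/mol for the reaction energy in electronic energy between the separate, relaxed molecules of the two sides at ωB97M-V/def2-TZVP//B3LYP-D3(BJ)/def2-SVP in the gas phase was 11.3 kcal/mol too high.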